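`COC(=O)C[C:7](=[CH2:3])[CH2:6][O:8][S@@:9](C)=O`

A: The ring in which the bonds change has five atoms, C3, C7, C6, O8 and S9, in the step `COC(=O)C[C:7](=[CH2:3])[CH2:6][O:8][S@@:9](C)=O>>COC(=O)C[C:7]([CH2:3][S@:9](C)(=O)=[O:8])=[CH2:6]`

B: Which bonds have to form and which have to break?

A: C3-S9 forms and C6-O8 breaks. C3-C7 drops to a single bond, C7-C6 rises to a double bond, and O8-S9 gains double-bond character.

A: The step drawn here, read from left to right, is a [2,3] rearrangement of an allyl sulfinate to an allyl sulfone.

B: What sits on the reacting atoms?

A: C3 and C6 are both methylene carbons, and C6 also holds O8. C7 carries a methylene linked to the methyl ester group. S9 carries a methyl group and a second oxygen.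

B: How long are the two key bonds at the saddle point?

A: The optimised structure shows 2.57 Å for C3-S9 and 2.08 Å for C6-O8 at the transition state. The ends of the path have C6-O8 at 1.44 Å at the reactant end of the path and C3-S9 at 1.85 Å at the product end of the path.

B: How far has each bond come, and which one moves first?

A: By bond order is meant the Wiberg bond order in the IAO basis, by charge the IAO charge, at B3LYP-D3(BJ)/def2-SVP. In the calculation, C3-S9 stands at 29% of its change in bond order at the transition state, and C6-O8 stands at 63% of its change in bond order. Along the path C3-S9 lags behind C6-O8.

B: Where between reactant and product does the saddle point lie?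

A: The transition state is central, and the path runs in one stage.

B: O8 is leaving C6 while it stays on S9. How does the charge on these two atoms respond?

A: O8 has -0.58 e on O8 at the reactant end of the path, then -0.76 e on O8 at the transition state. S9 has 1.24 e on S9 at the reactant end of the path, then 1.44 e on S9 at the transition state.

B: How high is the climb?

A: The setting, unless another is named: free energy (low modes after Grimme, 1 atm), ωB97M-V/def2-TZVP//B3LYP-D3(BJ)/def2-SVP, the gas phase; a barrier is measured from the reactant at its lowest located minimum. The climb comes out as a barrier of 39.0 kcal/mol in free energy (low modes after Grimme, 1 atm) above the reactant at its lowest located minimum at ωB97M-V/def2-TZVP//B3LYP-D3(BJ)/def2-SVP in the gas phase.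

B: And where does the step end?

A: The step closes with a -8.0 kcal/mol reaction energy in free energy (low modes after Grimme, 1 atm) between the reactant and the product, each at its lowest located minimum at ωB97M-V/def2-TZVP//B3LYP-D3(BJ)/def2-SVP in the gas phase.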